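Both members share one open chain, drawn as `N/[N:3]=[N:9]/[C:8](N)=[CH2:2]` for the amino member and `C/[N:3]=[N:9]/[C:8](N)=[CH2:2]` for the methyl member. The methylene carbon C2 is doubly bonded to C8, which carries an amino group and is joined to N9. N9 is doubly bonded to N3. The varied group, amino or methyl, sits directly on N3, the atom that receives the new bond. In the step C2-N3 forms and a four-membered ring results, `N[C:8]1=[N:9][N:3](N)[CH2:2]1` or `C[N:3]1[CH2:2][C:8](N)=[N:9]1`. At the transition state the reacting atoms C2, N3, N9 and C8 form a ring of four atoms.

From the structures, the forecaster reasoned that the amino group on C8 would push electron density toward C2 and that the azo unit would take it up at N3. The forecaster thought a methyl group on N3 would disturb this arrangement hardly at all. An amino group on N3 was expected to conjugate with the azo unit and to stabilise the open chain. The forecaster argued that the same donation would leave N3 a poorer partner for the incoming carbon. It reasoned that N3 would turn pyramidal during closure, that the conjugation would then be lost, and that repulsion among neighbouring nitrogen lone pairs would be added. The methyl member was therefore expected to have the lower barrier.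

On the energies, barriers are counted from the minimum at the reactant end of the path; unless something else is named they are given in electronic energy, in the gas phase, at ωB97M-V/def2-TZVP//B3LYP-D3(BJ)/def2-SVP. As to the order of the two barriers, the blind forecast that the methyl member would have the lower barrier does not hold: the barrier in electronic energy above the minimum at the reactant end of the path at ωB97M-V/def2-TZVP//B3LYP-D3(BJ)/def2-SVP in the gas phase for the methyl member, 37.9 kcal/mol, is higher than that for the amino member, 36.7 kcal/mol. For the size of the difference, the blind forecast of 3.0 kcal/mol for the gap by which the methyl member would lie below the other, both barriers taken in electronic energy above the minimum at the reactant end of the path at ωB97M-V/def2-TZVP//B3LYP-D3(BJ)/def2-SVP in the gas phase, came out 4.2 kcal/mol too large. Set side by side, the barrier in electronic energy above the minimum at the reactant end of the path at ωB97M-V/def2-TZVP//B3LYP-D3(BJ)/def2-SVP in the gas phase of the amino member lies 1.2 kcal/mol below that of the methyl member.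

The varied group stands on N3. The bond to ask about at each transition state is C2-N3. For what follows, the bond orders are of Wiberg's kind, in the IAO basis, at B3LYP-D3(BJ)/def2-SVP. In the optimised structures, C2-N3 at the transition state of the methyl member, 2.07 Å, is longer than that bond at the transition state of the amino member, 1.97 Å. By bond order, the share of its change in bond order that C2-N3 has made at the transition state of the methyl member, 59%, and that at the transition state of the amino member, 61%, are about the same. On the position along the path, the transition state of the amino member is late, and the transition state of the methyl member is central. At the end of the step, the reaction energy in electronic energy between the minima at the two ends of the path at ωB97M-V/def2-TZVP//B3LYP-D3(BJ)/def2-SVP in the gas phase for the amino member, 12.7 kcal/mol, is higher than that for the methyl member, 2.2 kcal/mol. And the length of the forming bond at the transition state?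

In this pair the lower barrier in electronic energy above the minimum at the reactant end of the path at ωB97M-V/def2-TZVP//B3LYP-D3(BJ)/def2-SVP in the gas phase goes with the shorter C2-N3 distance at the transition state.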